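Do the two hydrogens that leave the ring cross to the other molecule as a pair, or does one run ahead of the other?

The step as drawn is `CO[C:9]1=[CH:3][CH2:7][CH2:12][CH:10]=[C:6]1C.O=C1OC(=O)[CH:2]=[CH:11]1>>CO[c:9]1[cH:3][cH:7][cH:12][cH:10][c:6]1C.O=C1OC(=O)[CH2:2][CH2:11]1`.

As drawn, from left to right, this step is a transfer of two hydrogens from a dihydroarene to an alkene, drawn as one step.

Which bonds have to change? Partner A is `CO[C:9]1=[CH:3][CH2:7][CH2:12][CH:10]=[C:6]1C`, which bears H7, C3, C6, C7, H12, C9, C10 and C12, and partner B is `O=C1[CH:11]=[CH:2]C(=O)O1`, which bears C2 and C11. Partner A is a six-membered ring with two carbon-carbon double bonds. Partner B is a five-membered ring with two carbonyl groups. In partner A, the methoxy group stands on C9 and the methyl group on C6. H7-C7 and C12-H12 break, on two neighbouring ring carbons. H7-C11 and H12-C2 form, and C11-C2 drops to a single bond. Each of C2 and C11 carries a carbonyl group as its neighbour. The ring of partner A ends as a benzene ring.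

Which pair of frontier orbitals stands closer? The gap from the HOMO of partner A to the LUMO of partner B at B3LYP-D3(BJ)/def2-SVP, 2.1 eV, is smaller than the gap from the HOMO of partner B to the LUMO of partner A at B3LYP-D3(BJ)/def2-SVP, 7.9 eV.

How long are the four bonds at the saddle point? The optimised structure has lengths of 1.34 Å for H7-C11 and 1.81 Å for H12-C2 and 1.40 Å for H7-C7 and 1.18 Å for C12-H12 at the transition state.

How far has each bond come? Bond orders are Wiberg bond orders in the IAO basis, at B3LYP-D3(BJ)/def2-SVP. For H7, H7-C7 has covered 55% of the way to its product bond order at the transition state, and H7-C11 has covered 51% of the way to its product bond order. For H12, C12-H12 has covered 21% of the way to its product bond order, and H12-C2 has covered 18% of the way to its product bond order.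

Does one hydrogen trail the other? Along the path C12-H12 lags behind H7-C7, and along the path H12-C2 lags behind H7-C11. Along the path C12-H12 and H12-C2 change together.

Does the path stop anywhere between the two transfers? The path has a single stage, with a synchronicity of 0.69 at the transition state.

Where does the saddle point lie between the two ends? On average the four forming and breaking bonds stand at 36% of their change in bond order at the transition state, and this is an early transition state.

How high is the climb? Energies are given in electronic energy at ωB97M-V/def2-TZVP//B3LYP-D3(BJ)/def2-SVP in the gas phase and a barrier is counted from the complex of the two partners, unless something else is named. The calculation arrives at a 34.6 kcal/mol barrier in electronic energy above the complex of the two partners at ωB97M-V/def2-TZVP//B3LYP-D3(BJ)/def2-SVP in the gas phase.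

What does it cost to bend each partner into shape? The electronic distortion energy of partner A at B3LYP-D3(BJ)/def2-SVP in the gas phase, 33.5 kcal/mol, is larger than that of partner B, 11.6 kcal/mol.

Where does the step end? The path closes with a reaction energy that comes to -38.9 kcal/mol in electronic energy between the minima at the two ends of the path at ωB97M-V/def2-TZVP//B3LYP-D3(BJ)/def2-SVP in the gas phase.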